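`c1c2OCCOc2c[c:1]([NH:6][C:3](=[O:4])[C:5](=[O:2])c2c3ccc(F)cc3[nH]c2)c1`

The part that moves is the bond C3-N6, which joins the amide carbonyl carbon to its nitrogen in `c1c2OCCOc2c[c:1]([NH:6][C:3](=[O:4])[C:5](=[O:2])c2c3ccc(F)cc3[nH]c2)c1`. No bond forms or breaks: this is a turn about the carbon-nitrogen bond of an N-aryl amide. Nitrogen N6 carries H6 and, through N6-C1, a benzene ring fused to a saturated ring that holds both ether oxygens. Both energies and geometries were computed with OrbMol v2 (a neural network potential). On the other end of the axis, C3 bears O4 and is bonded to C5, a ketone carbon carrying O2. C5 in turn is bonded to an indole ring, which has fluorine on its benzene part and a hydrogen on its ring nitrogen.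

The drawing leaves several matters open. Which atoms sit on the side of O4 at each end of the turn? How far does H6 stand from O2 along the way? Does N6 keep its three bonds in one plane throughout? Does the motion stay confined to C3-N6, or do neighbouring bonds join it? How much energy does the passage cost?

The account follows the path through its points, before the turn, at the saddle point and after the turn. The side of O4 is held by C1 before the turn and by H6 after the turn. The torsions about the axis trace this exchange. The torsion O4-C3-N6-H6 is about 180° before the turn, 68° at the saddle point and about 5° after the turn. The torsion O4-C3-N6-C1 reads -58° at the transition state, against about 0° before the turn and about -170° after the turn. At the saddle point C1 and H6 straddle the carbonyl plane and lean toward O4. The bond lengths at the amide come next. C3-N6 moves from 1.35 Å before the turn to 1.43 Å at the saddle and to 1.35 Å after the turn. C3-O4 comes to 1.20 Å at the saddle, against 1.22 Å before the turn and 1.22 Å after the turn. The geometry at nitrogen follows from the angles around it. At the transition state the sum of the three bond angles at N6 comes to about 335°; it is 360° before the turn and 360° after the turn. Attention then moves along the chain, from the amide hydrogen to the ketone oxygen. Before the turn the distance H6···O2 is 2.1 Å, at the transition state 3.6 Å, after the turn 3.9 Å. The neighbours of the axis remain to be read. The group joined through N6-C1 turns as well. C3-C5 turns as well on the way. The tilt about C3-C5, counted from flat, reads about 40° at the transition state, against about 0° before the turn and about 55° after the turn.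

OrbMol v2 stands in for ωB97M-V in def2-TZVPD. The energies now complete the account of the path. Numbers mean gas-phase electronic energy, measured from the starting form. The turn passes through a saddle point 24.8 kcal/mol above the start. A single initial conformer underlies the barrier. Counted from the start, the final form is 7.1 kcal/mol higher. The final form faces a barrier of 17.7 kcal/mol for the way back. Just one of the two ways over the top was computed.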